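In `O=[C:3]1CC[N:7]1[CH3:4]>>O=[C:3]1CC[NH+:7]1[CH2-:4]`, a methyl group, C4, sits on the ring nitrogen N7, and the carbonyl carbon C3 is bonded to N7 in the ring. This step is classed by the bonds that change in it: a hydrogen-nitrogen bond forms and a carbon-hydrogen bond breaks; the other members are steps that start from one molecule, taken from two public data sets and computed anew, that share this pattern. Membership goes by the changing bonds and by which of them share an atom, not by what else the molecule bears; the largest member has 9 non-hydrogen atoms. The reactant is a four-membered lactam whose ring holds one nitrogen, one carbonyl carbon and two methylene carbons. The nitrogen is tertiary: its three bonds go to the methyl carbon, the carbonyl carbon and a ring methylene carbon, and it bears neither hydrogen nor formal charge. C4 bears three hydrogens, one of which is H4, and its only bond to a heavy atom runs to N7. C4 and N7 are neighbours, so the hydrogen H4 passes between two directly bonded atoms inside one molecule, with no partner drawn. C4-H4 breaks and N7-H4 forms in the same step. New in the product is N7-H4: N7 now bears the former H4 and a formal positive charge, and C4, left with two hydrogens, has a formal negative charge. Geometries from B3LYP-D3(BJ)/def2-SVP; on them electronic energies in the gas phase, barriers from the minimum at the reactant end of the path. This step's barrier reads 96.6 kcal/mol at M06-2X/def2-TZVP and 95.3 kcal/mol at ωB97M-V/def2-TZVP, a move by -1.3 kcal/mol. Eight of ten of the 223 steps of its class computed alike show a move between -2.5 kcal/mol and 0.0 kcal/mol, with a median of -1.2 kcal/mol: this step lies inside that span. A median move of -1.2 kcal/mol is less than the scatter around it: the allowance counts for more than the median; for a next step of this class computed alike, add the class's median to its barrier at M06-2X/def2-TZVP and allow 1.3 kcal/mol either way for the barrier at ωB97M-V/def2-TZVP: the sum lay that near in eight of ten or more of the steps counted. With nothing added this step's barriers at M06-2X/def2-TZVP and at ωB97M-V/def2-TZVP lie 1.3 kcal/mol apart; the sum with the median, 95.4 kcal/mol, is 0.1 kcal/mol off, within the allowance. This step is itself among the 223 steps counted.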